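`COC(OC)[N+:9]([CH-:8][C:5](C)=[CH2:2])=[CH2:7]`

The nitrogen N9 carries a dimethoxymethyl group, a carbon bearing two methoxy groups and one hydrogen, and C5, right next to the reacting end C2, carries a methyl group: `COC(OC)[N+:9]([CH-:8][C:5](C)=[CH2:2])=[CH2:7]>>COC(OC)[N:9]1[CH:8]=[C:5](C)[CH2:2][CH2:7]1`.

As drawn, from left to right, this step is a 1,5-electrocyclisation of a C-vinyl azomethine ylide.

The reactant is an open chain with two formal charges: N9 is positive, and its neighbour C8, which holds one hydrogen, is negative. N9 is double-bonded to C7, a methylene end. C8 is bonded to C5, and C5 is double-bonded to C2, the other methylene end. The product is a neutral dihydropyrrole, with a ring of five atoms: N9, C8, C5, C2 and C7. The new bond is C7-C2, between the two methylene ends, and it closes that ring. No link between two atoms is gone from the drawing; what is gone is a double bond at each end of the chain. N9-C7 drops to a single bond, and the formal charges on N9 and C8 are gone from the product. C5-C2 drops to a single bond as well. C8-C5 rises to a double bond, the one double bond of the ring, and it carries the methyl group on C5.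

Electronic energies in the gas phase are used throughout; each reaction energy is taken between the reactant and the product, each at its lowest located minimum; one set of geometries, optimised at B3LYP-D3(BJ)/def2-SVP, serves both levels. This step's reaction energy reads -43.5 kcal/mol at B3LYP-D3(BJ)/def2-SVP and -49.9 kcal/mol at ωB97M-V/def2-TZVP: the reaction energy shifts by -6.4 kcal/mol. For this class (124 counted steps), the median shift is -6.4 kcal/mol and eight of ten fall between -8.1 kcal/mol and -3.9 kcal/mol; among those counted, this step lies inside that span. For a further step in this class, the estimate of the reaction energy at ωB97M-V/def2-TZVP is the value at B3LYP-D3(BJ)/def2-SVP less 6.4 kcal/mol, with a margin of 2.5 kcal/mol, that span's farthest reach from its median; such a margin covers the move from one level to the other and says nothing of the error left at the second. Worked on this step, -43.5 kcal/mol less 6.4 kcal/mol makes -49.9 kcal/mol: the value at ωB97M-V/def2-TZVP, to the tenth.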